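The reactant side holds one molecule, a five-membered ring that contains a lactone group, a second ring oxygen and two methylene groups: `O=[C:8]1[O:3][CH2:6][O:4][CH2:9]1>>[O:3]=[CH2:6].O=[CH:8][CH:9]=[O:4]`. As drawn, the ring comes apart into formaldehyde and glyoxal while one hydrogen passes from a ring methylene carbon to the neighbouring carbonyl carbon: C8-H9 forms, and C9-H9, O4-C6 and C8-O3 break. In the calculation the product end of the path is one complex in which the product molecules lie side by side.

Bond by bond, the Wiberg order (IAO basis, at B3LYP-D3(BJ)/def2-SVP) at the reactant end of the path, then at the transition state, then at the product end: C8-H9 0.00, 0.66, 0.89; C9-H9 0.92, 0.17, 0.00; O4-C6 0.98, 0.69, 0.01; C8-O3 1.05, 0.63, 0.01; C9-O4 0.97, 1.49, 1.89; C6-O3 0.93, 1.20, 1.97.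

C9-H9 is the bond of the migrating hydrogen to the ring methylene carbon, and O4-C6 joins the ether oxygen to the methylene group that lies between the two ring oxygens; at the transition state C9-H9, which breaks, has gone through 82% of its change in bond order, the most among the bonds that form or break, and O4-C6, which breaks, through 30%, the least.

The IAO charges on the named atoms, at B3LYP-D3(BJ)/def2-SVP, in e, again at the reactant end of the path, the transition state and the product end: H9 0.14, 0.08, 0.10; C9 -0.11, 0.18, 0.23; O4 -0.38, -0.25, -0.37; C6 0.15, 0.15, 0.15; O3 -0.34, -0.41, -0.34; C8 0.50, 0.31, 0.23.

O4 is the ether oxygen of the ring, bonded to both methylene carbons in the drawing and the aldehyde oxygen at C9 in glyoxal; O4 is more positive at the transition state than at either end of the path: by 0.13 e than at the reactant end, by 0.12 e than at the product end. C8 is the lactone carbonyl carbon, which keeps its exocyclic oxygen throughout the drawn reaction and carries the former H9 in glyoxal; on the way to the transition state C8 has become more negative by 0.19 e: the largest such shift among the named atoms. C9 is the methylene carbon next to that carbonyl group, and among the named atoms C9 has become more positive by 0.29 e on the way to the transition state, more than any other.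

Reactant end of the path, transition state, product end: in that order, the sum of the Wiberg orders of the changing bonds that end at one atom: O4 (O4-C6 and C9-O4): 1.95, 2.18, 1.90, the transition state's the highest of the three; C8 (C8-H9 and C8-O3): 1.05, 1.29, 0.90, the transition state's the highest of the three; C9 (C9-H9 and C9-O4): 1.89, 1.66, 1.89, the transition state's the lowest of the three.

Where a labelled nitrogen or oxygen atom with two or more changing bonds is more positive at the transition state than at either end of the path, the sum of these bonds' orders is highest at the transition state, by 0.10 or more against both ends, in 97 of every 100 such atoms in the steps computed for this set as this one was, neither highest nor lowest by that much in 2, and lowest in 1; O4 belongs to the 97 with the highest sum at the transition state.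

For the opening of the ring through the six reacting atoms, the calculation gives a barrier in electronic energy above the minimum at the reactant end of the path at ωB97M-V/def2-TZVP//B3LYP-D3(BJ)/def2-SVP in the gas phase that comes to 74.7 kcal/mol.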